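A: Begin with `O=[C:4]1[CH2:2]/[C:1](=C/c2ccoc2)[O:9]1` as drawn. It is a four-membered ring holding C1, C2, C4 and O9. C4 carries a carbonyl oxygen outside the ring, C2 is a methylene group, and C1 bears an exocyclic double bond whose outer carbon holds a furan ring.

B: And the product side?

A: `O=[C:4]=[O:9]` and `[CH2:2]=[C:1]=Cc1ccoc1`. C2-C4 breaks and O9-C1 breaks. C2-C1 rises to a double bond, which leaves C1 as the middle carbon of an allene. C4-O9 rises to a double bond as well, which gives carbon dioxide.

B: The whole reaction, then, is `O=[C:4]1[CH2:2]/[C:1](=C/c2ccoc2)[O:9]1>>O=[C:4]=[O:9].C(c1ccoc1)=[C:1]=[CH2:2]`. Where were the structures optimised?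

A: The saddle point and the minima on both sides were optimised at B3LYP-D3(BJ)/def2-SVP in the gas phase. Every other level enters as a single point on those geometries.

B: State the convention, then the energies.

A: Here it is: unless something else is named, an energy here is an electronic energy at B3LYP-D3(BJ)/def2-SVP in the gas phase, and a barrier is counted from the reactant at its lowest located minimum.

B: How high is the barrier, and how does the number differ from level to level?

A: For this ring opening, on the geometries optimised at B3LYP-D3(BJ)/def2-SVP, the saddle point's and those of the minima on both sides, the barrier in electronic energy above the reactant at its lowest located minimum in the gas phase comes to 47.2 kcal/mol at B3LYP-D3(BJ)/def2-SVP, 47.4 kcal/mol at B3LYP/6-31G(d), 46.5 kcal/mol at B3LYP-D3(BJ)/6-31G(d), 52.2 kcal/mol at M06-2X/def2-TZVP, 50.2 kcal/mol at PBE0-D3(BJ)/def2-TZVP and 54.4 kcal/mol at ωB97X-D/def2-SVP.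

B: What about the two sides of the reaction?

A: At the geometry's own level the calculation gives a reaction energy in electronic energy between the separate, relaxed molecules of the two sides at B3LYP-D3(BJ)/def2-SVP in the gas phase that comes to 2.1 kcal/mol. The single points start with a reaction energy in electronic energy between the separate, relaxed molecules of the two sides at B3LYP/6-31G(d)//B3LYP-D3(BJ)/def2-SVP in the gas phase that comes to 0.4 kcal/mol. With the dispersion term in the name there is a reaction energy in electronic energy between the separate, relaxed molecules of the two sides at B3LYP-D3(BJ)/6-31G(d)//B3LYP-D3(BJ)/def2-SVP in the gas phase that comes to 3.5 kcal/mol. The next level has a reaction energy in electronic energy between the separate, relaxed molecules of the two sides at M06-2X/def2-TZVP//B3LYP-D3(BJ)/def2-SVP in the gas phase that comes to 0.4 kcal/mol. Then comes a reaction energy in electronic energy between the separate, relaxed molecules of the two sides at PBE0-D3(BJ)/def2-TZVP//B3LYP-D3(BJ)/def2-SVP in the gas phase that comes to 4.9 kcal/mol. The list closes with a reaction energy in electronic energy between the separate, relaxed molecules of the two sides at ωB97X-D/def2-SVP//B3LYP-D3(BJ)/def2-SVP in the gas phase that comes to 5.8 kcal/mol.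

B: Now the shifts of the barrier, in the same order.

A: Set against B3LYP-D3(BJ)/def2-SVP, B3LYP/6-31G(d)//B3LYP-D3(BJ)/def2-SVP moves the barrier, counted from the reactant at its lowest located minimum, by 0.2 kcal/mol, which counts as about the same, both in electronic energy in the gas phase. Set against B3LYP-D3(BJ)/def2-SVP, B3LYP-D3(BJ)/6-31G(d)//B3LYP-D3(BJ)/def2-SVP moves the barrier, counted from the reactant at its lowest located minimum, by 0.7 kcal/mol, which counts as about the same, both in electronic energy in the gas phase.

B: And the remaining three?

A: Set against B3LYP-D3(BJ)/def2-SVP, M06-2X/def2-TZVP//B3LYP-D3(BJ)/def2-SVP raises the barrier, counted from the reactant at its lowest located minimum, by 5.0 kcal/mol, both in electronic energy in the gas phase. Set against B3LYP-D3(BJ)/def2-SVP, PBE0-D3(BJ)/def2-TZVP//B3LYP-D3(BJ)/def2-SVP raises the barrier, counted from the reactant at its lowest located minimum, by 3.0 kcal/mol, both in electronic energy in the gas phase. Set against B3LYP-D3(BJ)/def2-SVP, ωB97X-D/def2-SVP//B3LYP-D3(BJ)/def2-SVP raises the barrier, counted from the reactant at its lowest located minimum, by 7.1 kcal/mol, both in electronic energy in the gas phase.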